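The groups on and next to the reacting atoms can be read from the reaction as drawn: `C[C@:1]12[C@@H](C(F)(F)F)[C@H](C=O)[C@H:5]([N:8]=[N:2]1)[N:6]=[N:7]2>>C[C:1]1=[N:2][N:8]=[CH:5][C@@H](C=O)[C@@H]1C(F)(F)F.[N:6]#[N:7]`. The step drawn here, read from left to right, is a retro-Diels-Alder loss of dinitrogen from the bicyclic adduct of an azine and an alkene. The two carbons that lose nitrogen differ as drawn: C1 carries a methyl group, and C5 carries a hydrogen. These two carbons are the bridgeheads of the reactant, and three bridges of two atoms each join them. In one bridge, N2 and N8 are doubly bonded to each other, with N2 on C1 and N8 on C5. In the second, N7 and N6 are also doubly bonded to each other, with N7 on C1 and N6 on C5. The third bridge consists of two carbons: the one bonded to C1 bears a trifluoromethyl group, the one bonded to C5 bears a formyl group, and each has a hydrogen as well. Any two of the bridges, with the bridgeheads, make up a six-membered ring. The right side of the reaction shows two molecules. One is dinitrogen, made up of N6 and N7. The other is a single six-membered ring of C1, N2, N8, C5 and the two carbons bearing the trifluoromethyl and formyl groups. Two bonds break, C1-N7 and N6-C5. No pair of atoms unbonded in the reactant is bonded on the product side. Among atoms already bonded, C1-N2 rises to a double bond, C5-N8 rises to a double bond, and N8-N2 drops to a single bond. N7-N6 is double on the left and triple on the right. Only the level of the energy changes: the geometries are those of B3LYP-D3(BJ)/def2-SVP; by reaction energy is meant the difference between the separate, relaxed molecules of the two sides; the comparison is of electronic energies in the gas phase. For this step the calculation gives a reaction energy of -34.7 kcal/mol at B3LYP-D3(BJ)/def2-SVP and of -40.2 kcal/mol at B3LYP-D3(BJ)/def2-TZVP; the shift is -5.5 kcal/mol. In this class, with 538 steps counted, the median shift is -5.9 kcal/mol, with eight of ten between -6.4 kcal/mol and -5.3 kcal/mol; this step, one of those counted, lies inside that span. For a further step of this class, the estimate of the reaction energy at B3LYP-D3(BJ)/def2-TZVP is the value at B3LYP-D3(BJ)/def2-SVP less 5.9 kcal/mol, usually to within 0.6 kcal/mol, as far as that span reaches from the median; it is the shift's spread that the margin measures: how near either level comes to the true value is another matter. Worked on this step, -34.7 kcal/mol less 5.9 kcal/mol makes -40.6 kcal/mol; the value computed at B3LYP-D3(BJ)/def2-TZVP is -40.2 kcal/mol; 0.4 kcal/mol apart, inside the margin.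

How often such an estimate holds was counted on some computed cases of the class; for further cases it may hold less often.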